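`CC[CH2:5][C@@H:7](C=O)[O:2][C:1](SC)=[S:9]>>CC/[CH:5]=[CH:7]\C=O.CS[C:1](=[O:2])[SH:9]`

`CS[C:1](=[S:9])[O:2][C@H:7](C=O)[CH2:5]c1ccco1>>CS[C:1]([SH:9])=[O:2].O=C/[CH:7]=[CH:5]\c1ccco1`

Taken from left to right as drawn, each of the two reactions is a Chugaev elimination.

The single change between the two structures is the group on C5: an ethyl group in the ethyl member, a 2-furyl group in the 2-furyl member. On the left-hand side of each reaction stands one molecule. Its C5 bears H5 and is joined to C7; C7 bears a formyl group and O2; O2 is joined to C1; and C1 bears a methylthio group and a double bond to S9. On the right-hand side stand two molecules: an unsaturated aldehyde that contains C5 and C7, and a molecule in which C1 bears O2, the methylthio group and S9, with the former H5 on S9. The bond changes are common to both members. H5-S9 forms, while H5-C5 and C7-O2 break. C5-C7 rises to a double bond, O2-C1 rises to a double bond, and C1-S9 drops to a single bond. The varied group sits directly on C5, an atom whose bonds change, and next to C7 on the left-hand side. On the right-hand side it is on C5 of the aldehyde, at one end of the new double bond. The molecule containing C1 lacks the varied group and is the same in both members.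

Lower means further towards the negative; at 1.0 kcal/mol or less apart, two reaction energies are too close to call; reactants and products keep the structures optimised at B3LYP-D3(BJ)/def2-SVP, at whichever level their energy is computed; a reaction energy is, for both members, the difference between the separate, relaxed molecules of the two sides, left-hand side subtracted from right-hand side; gas phase and electronic energy are common to the four reaction energies.

At B3LYP/def2-SVP, 4.3 kcal/mol is computed as the reaction energy of the ethyl member, -2.8 kcal/mol as that of the 2-furyl member; the 2-furyl member's reaction energy is the lower of the two, by 7.1 kcal/mol.

At B3LYP-D3(BJ)/def2-SVP the ethyl member shows a reaction energy of 10.7 kcal/mol, the 2-furyl member one of 5.8 kcal/mol: the 2-furyl member is lower in reaction energy by 4.9 kcal/mol.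

The difference, the 2-furyl member's reaction energy less the ethyl member's, is itself a reaction energy: that of a formal exchange, the 2-furyl member's reaction run forwards and the ethyl member's run backwards.

From B3LYP/def2-SVP to B3LYP-D3(BJ)/def2-SVP, +6.4 kcal/mol is the shift of the ethyl member's reaction energy and +8.6 kcal/mol that of the 2-furyl member's; with its sign, the difference is -7.1 kcal/mol before and -4.9 kcal/mol after the change, 2.2 kcal/mol apart.

In this class, where 124 pairs of 141 reactions are counted, the median sizes are 7.5 kcal/mol for the shift of a reaction energy and 1.0 kcal/mol for the change of a difference; in eight pairs out of ten the change stays at 2.0 kcal/mol or less; ranking is possible at B3LYP/def2-SVP for 94 pairs: at B3LYP-D3(BJ)/def2-SVP the ranking comes out the same in 78, opposite in 3, too close to call in 13; this pair is one of the pairs counted for the class.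

If a further pair from the class is to be judged, the difference at B3LYP-D3(BJ)/def2-SVP can be put equal to the one at B3LYP/def2-SVP, a rule that is off by 2.0 kcal/mol or less eight times out of ten; in 78 of the 94 ranked pairs the lower member stays the same; for a single reaction energy the median shift is 7.5 kcal/mol: at least twice a difference's 1.0 kcal/mol; the 2.0 kcal/mol reflects how the differences scatter, not how accurate either level is.

The rule, applied to this pair, misses by 2.2 kcal/mol, outside the 2.0 kcal/mol allowed; the 2-furyl member stays the lower member, at B3LYP/def2-SVP and at B3LYP-D3(BJ)/def2-SVP.

How often such an estimate holds was counted on some computed cases of the class; for further cases it may hold less often.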